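As drawn, the reactant `[H]/N=C(/C)[C:4]1=[C:1](N)[O:5][CH2:3]1` is a four-membered ring made of C1, C4, C3 and O5. C1 carries an amino group and is joined to the ring oxygen O5. C4, the other end of the ring double bond, carries an imine carbon that itself bears a methyl group. C3 is an unsubstituted methylene group between C4 and O5. The products are `[O:5]=[CH2:3]` and `[H]/N=C(/C)[C:4]#[C:1]N`. To get there, C3-C4 breaks and C1-O5 breaks, while C3-O5 rises to a double bond; the C1-C4 linkage, drawn double in the ring, is drawn triple in the open-chain product. The four reacting atoms are the ring itself, so the transition state is a ring of four atoms.

What would one expect from these structures alone? The forecaster reasoned that the amino group on C1 would control the opening. Its lone pair was expected to support positive charge at C1 once the bond to oxygen stretches, with O5 expected to take on alkoxide character. The forecaster argued that C3 would gain nothing until oxygen could donate into it, and that this should come only once oxygen has largely left C1. The carbon-oxygen bond was therefore expected to change before the carbon-carbon bond, and the forecaster thought that both would do so within one barrier and with no intermediate. The forecaster judged that the saddle point should sit midway along the bond changes. The forecaster also assumed that the amino group's assistance and the opening of the small ring would keep the barrier under that of an unactivated ring cleavage of this kind.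

Two conventions precede the path. On energies, unless something else is named, an energy here is an electronic energy at B3LYP-D3(BJ)/def2-SVP in the gas phase, and a barrier is counted from the minimum at the reactant end of the path. On the electronic descriptors, charges are IAO charges and bond orders are Wiberg bond orders in the IAO basis.

The place to look at the reactant end is the pair of ring bonds that are to be cleaved: at 3% of the stretch of the path in which the bonds change the electronic energy at B3LYP-D3(BJ)/def2-SVP in the gas phase is 13.5 kcal/mol above the minimum at the reactant end of the path, with C3-C4 at 1.50 Å (bond order 1.00), C1-O5 at 1.48 Å (0.94). From there the thing to watch is each of these two bonds in turn, and where along the stretch the energy maximum is met. On the sequence: the blind forecast that C1-O5 would change before C3-C4 along the path holds: along the path C1-O5 changes before C3-C4. On the number of stages: the forecast that the path would run in one stage holds: the path runs in one stage. On the location of the saddle point: the forecast that the transition state would be central holds: judged by how far the bond changes have come, the transition state is central.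

At the top of the path the calculation gives a barrier of 66.1 kcal/mol in electronic energy above the minimum at the reactant end of the path at B3LYP-D3(BJ)/def2-SVP in the gas phase. A single-point evaluation on the same geometries gives a barrier of 65.7 kcal/mol in electronic energy above the minimum at the reactant end of the path at ωB97M-V/def2-TZVP//B3LYP-D3(BJ)/def2-SVP in the gas phase. On the height of the barrier: the blind forecast of 30.0 kcal/mol for the barrier in electronic energy above the minimum at the reactant end of the path at B3LYP-D3(BJ)/def2-SVP in the gas phase was 36.1 kcal/mol too low.

What remains to be inspected is the product end, where the two fragments stand apart and the former ring bonds can be read once again: at 100% of the stretch of the path in which the bonds change the electronic energy at B3LYP-D3(BJ)/def2-SVP in the gas phase is 37.1 kcal/mol above the minimum at the reactant end of the path, with C3-C4 at 2.43 Å (bond order 0.09), C1-O5 at 2.84 Å (0.02).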